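`[RhH2+:3]<-1<-2(<-[CH:6](CCc3cc(=O)c4ccccc4[nH]3)=[CH2:5]2)(<-[OH]C)<-[P:4](CCC[P:2]1(C)C)(C)C`

Next to Rh3 sit H3 and a second hydride, the side-on alkene C6-C5, the phosphorus atoms P2 and P4, and an oxygen. You asked what this step does, and those neighbours of the metal are where the answer begins.

`[RhH2+:3]<-1<-2(<-[CH:6](CCc3cc(=O)c4ccccc4[nH]3)=[CH2:5]2)(<-[OH]C)<-[P:4](CCC[P:2]1(C)C)(C)C>>[RhH+:3]<-1(<-[OH]C)(<-[P:4](CCC[P:2]1(C)C)(C)C)[C@H:6]([CH3:5])CCc1[nH]c2c(c(c1)=O)cccc2`

An arrow shows a ligand atom that lends electrons to the metal, and arrows from neighbouring carbons stand for one side-on hold. Both geometries and energies were obtained with a neural network potential named OrbMol v2. The ligands of Rh3 at the start include bis(dimethylphosphino)propane and methanol. From C6 a two-carbon chain runs out to a quinolone, a nitrogen-bearing six-membered ring fused to a benzene ring, and C5 is the bare methylene end of the alkene. The step is a hydride shift from a cationic rhodium dihydride to the end carbon of a bound alkene. Which bonds take part? C5-H3 forms, and Rh3-H3 and Rh3-C5 pass into an agostic contact. After the shift C5 is a methyl carbon and C6 hangs on Rh3 by a single bond, while the second hydride, the oxygen and both phosphorus atoms stay on the metal.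

How does the alkene face the hydride before anything moves? At the start the alkene is already lined up with the bond from Rh3 to H3. Does the metal let go of H3 and C5 at the end? It is not drawn, but at the end H3 and C5 are still held by Rh3, an agostic contact.

Now follow the lengths along the path, beginning with the atoms in motion. Rh3-H3 goes from 1.58 Å in the starting form to 1.61 Å at the top of the barrier and to 1.85 Å in the final form. Rh3-C5 measures 2.23 Å at the top of the barrier, against 2.24 Å in the starting form and 2.31 Å in the final form. At the top of the barrier the angle Rh3-H3-C5 comes to about 85°; it is 71° in the starting form and 97° in the final form. The alkene carbons come next. C6-C5 is 1.42 Å at the top of the barrier, against 1.38 Å in the starting form and 1.50 Å in the final form. Rh3-C6 is 2.15 Å at the top of the barrier and 2.05 Å in the final form. Then look across to the phosphorus atoms. Rh3-P2 is 2.28 Å in the starting form, 2.31 Å at the top of the barrier and 2.37 Å in the final form. Rh3-P4 goes from 2.38 Å through 2.33 Å at the top of the barrier to 2.23 Å. The new bond comes last. In the final form C5-H3 stands at 1.18 Å. No length is given for C5-H3 at the transition state, where the method is less certain.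

Before the energies, a word on where they come from. OrbMol v2 aims to copy ωB97M-V/def2-TZVPD; a small network trained at this level on similar steps corrected the electronic energies. What charge does the model carry? The complex bears a single positive charge in all, and no counterion was included. The scale is gas-phase electronic energy, from the starting form. This step carries a barrier that comes to 3.0 kcal/mol. The barrier belongs to a single initial conformer. The final form faces an activation barrier of 6.1 kcal/mol for the way back. Counted from the start, the final form is 3.1 kcal/mol lower. In one direction, forward or back, the barrier is near the error of the method. Electronic energies hold no zero-point energy, while a hydrogen moves in this step. Forms with the ligands rearranged were not computed. This is a single step of the cycle, from a complex treated as formed.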